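The forecaster in this case saw the structures, the bonds that change, the level and the medium. It saw no energy, no distance, no bond order and no charge from the calculation. What it had before it was the reaction `N#Cc1cccc([N:2]=[N+:3]=[N-:7])c1.CS(=O)(=O)[C:4](C)=[CH2:5]>>CS(=O)(=O)[C@:4]1(C)[N:7]=[N:3][N:2](c2cccc(C#N)c2)[CH2:5]1`. The step drawn here, read from left to right, is a 1,3-dipolar cycloaddition of an azide to an alkene. Partner A is `N#Cc1cccc([N:2]=[N+:3]=[N-:7])c1`, which bears N2, N3 and N7, and partner B is `[CH2:5]=[C:4](C)S(C)(=O)=O`, which bears C4 and C5.

Read from the drawing, N2 carries an aryl ring with a cyano group, N3 stands in the middle of the azide chain, and N7 is its free terminus. C4 carries a methyl group and a methylsulfonyl group, while C5 is a methylene end. Two bonds form, N2-C5 and N7-C4. The product is a five-membered ring. Its members are N2, N3, N7, C4 and C5. In the drawn product, N2-N3 drops to a single bond and C5-C4 drops to a single bond.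

How high a barrier can be argued from that alone? The forecaster reasoned that the sulfonyl group should lower the frontier orbital of the alkene and speed the reaction somewhat. It thought the cyano group would make the azide a slightly better electrophile and a worse nucleophile, with the two effects roughly cancelling. It also assumed that the stabilization of the complex of the two partners would have to be lost on the way to the transition state. On this reasoning the forecaster inferred a figure for the barrier.

For the lengths, the forecaster expected a clear difference between the two new bonds. N2-C5 should be the more advanced, since it would join the nucleophilic substituted nitrogen to the electron-poor methylene end. N7-C4 should trail it, since C4 would be shielded and less electrophilic with both a methyl and a sulfonyl group on it. For the position of the transition state, the forecaster reasoned that a moderately exothermic step should have an early to central transition state. It judged that one rather developed bond would settle the matter, and it concluded that the transition state would be central.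

Now to the calculation. The setting, unless another is named: electronic energy, ωB97M-V/def2-TZVP//B3LYP-D3(BJ)/def2-SVP, the gas phase, with a barrier measured from the complex of the two partners. The saddle point on this path has a single imaginary frequency of 357i cm-1, and the path has a single stage. The calculation gives a barrier of 24.0 kcal/mol at ωB97M-V/def2-TZVP//B3LYP-D3(BJ)/def2-SVP in the gas phase, in electronic energy, above the complex of the two partners. The blind forecast of 21.0 kcal/mol for the barrier in electronic energy above the complex of the two partners at ωB97M-V/def2-TZVP//B3LYP-D3(BJ)/def2-SVP in the gas phase was 3.0 kcal/mol too low. Beyond the saddle point the path ends at the product, with a -27.1 kcal/mol reaction energy at ωB97M-V/def2-TZVP//B3LYP-D3(BJ)/def2-SVP in the gas phase, in electronic energy, between the minima at the two ends of the path. On the frontier orbitals, the gap from the HOMO of partner A to the LUMO of partner B at B3LYP-D3(BJ)/def2-SVP, 6.0 eV, and the gap from the HOMO of partner B to the LUMO of partner A at B3LYP-D3(BJ)/def2-SVP, 5.8 eV, are about the same.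

The geometry of the saddle point comes next. The optimised structure has an N2-C5 distance of 2.14 Å at the transition state. The forecast of 2.10 Å for N2-C5 was 0.04 Å too short, which counts as a hit. At the other new bond the saddle point shows an N7-C4 distance of 2.19 Å. The forecast of 2.40 Å for N7-C4 was 0.21 Å too long. At the product end the same two bonds measure an N2-C5 distance of 1.46 Å at the product end of the path and an N7-C4 distance of 1.47 Å. The motion across the saddle point divides between them: N2-C5 makes up 38% of the stretching of the two forming bonds in the imaginary mode, and N7-C4 makes up 62% of the stretching of the two forming bonds in the imaginary mode.

The remaining question is where the transition state stands on the path. Charges are IAO charges and bond orders are Wiberg bond orders in the IAO basis, at B3LYP-D3(BJ)/def2-SVP. In those terms the saddle point carries an N2-C5 bond order of 0.33 at the transition state and an N7-C4 bond order of 0.32. Within partner A stand an N2-N3 bond order of 1.41 and an N3-N7 bond order of 2.11. Within partner B stands a C5-C4 bond order of 1.54. Between the partners, partner B has given up 0.03 e of charge at the transition state, and partner A has taken up 0.03 e of charge at the transition state. Along the path N2-C5 and N7-C4 change together, and the step has a synchronicity of 0.97 at the transition state. N2-C5 has covered 34% of the way to its product bond order at the transition state, and N7-C4 has covered 32% of the way to its product bond order. The two forming bonds have made 33% of their change in bond order on average. The blind forecast that the transition state would be central does not hold: the transition state is early.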